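How far does the barrier of this silicon step depend on the kind of calculation, and what do I allow for on the next step of its kind?

Take the drawing first: `C/[CH:4]=[CH:2]/[CH2:1][SiH2:3]c1cccnc1>>C[C@@H:4]([CH:2]=[CH2:1])[SiH2:3]c1cccnc1`. The step drawn here, read from left to right, is a 1,3-silyl shift of an allylsilane.

Begin with the silicon. Si3 carries two hydrogens and the pyridine ring, and its fourth bond goes to C1. The pyridine is a six-membered ring with one nitrogen, and one ring carbon separates that nitrogen from the point of attachment. C1 is a methylene carbon with two hydrogens, joined to C2. C2 bears one hydrogen and is doubly bonded to C4. C4 bears one hydrogen and the methyl group. The double bond is drawn trans, with the methyl group and C1 on opposite sides of it. Si3 therefore stands at one end of the three-carbon chain C1, C2, C4, and the methyl group stands at the other.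

Four bonds change among these atoms. Si3-C1 breaks and Si3-C4 forms, so the silicon now sits on the carbon that carries the methyl group. C1-C2 rises to a double bond, and C2-C4 drops to a single bond. The hydrogens on silicon, the methyl group and the pyridine ring stay attached as drawn.

The product `[CH2:1]=[CH:2][C@H:4](C)[SiH2:3]c1cccnc1` has a new carbon-silicon bond at C4 and a new double bond at the chain end. C1 is now a methylene end bonded to C2 alone among the heavy atoms. C4 now bears a hydrogen, the methyl group, Si3 and C2: four different groups, so it is a stereocentre, drawn as one enantiomer.

Counted from the reactant at its lowest located minimum: electronic energies, gas phase, geometries from B3LYP-D3(BJ)/def2-SVP throughout. From B3LYP-D3(BJ)/def2-SVP to ωB97M-V/def2-TZVP this step's barrier goes from 49.0 kcal/mol to 46.1 kcal/mol: by -2.9 kcal/mol. The class's own record, 135 steps computed alike: a median move of -1.4 kcal/mol, eight of ten from -2.7 kcal/mol to 0.0 kcal/mol: this step lies under the lower end of that span. Add the class's median to a barrier at B3LYP-D3(BJ)/def2-SVP: in eight of ten or more of these steps the sum lay within 1.4 kcal/mol of the barrier at ωB97M-V/def2-TZVP; on a next step of the class allow for as much. On this step itself 49.0 kcal/mol with the median added gives 47.6 kcal/mol, 1.5 kcal/mol from the 46.1 kcal/mol at ωB97M-V/def2-TZVP: outside that allowance; taken as it is, the barrier at B3LYP-D3(BJ)/def2-SVP misses that at ωB97M-V/def2-TZVP by 2.9 kcal/mol; this step is one of the 135 steps counted.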